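Note to self, one step to work through: `CCS[C@@](C)([N@H+:2]1C[C@H]2C[C@@H]1CN2c1cc(Cl)ncn1)[O-:5].c1cc[nH:4][c:6](=[O:9])c1>>CCS[C@@](C)([N:2]1C[C@H]2C[C@@H]1CN2c1cc(Cl)ncn1)[OH:5].c1cc[n:4][c:6]([OH:9])c1`. The numbers come from OrbMol v2, a neural network potential.

On seeing the structures the forecaster pictured the pyridone as a two-point shuttle that hands H4 to O5 and takes H2 from N2. In the drawing N2 carries H2 and a formal plus charge, O5 carries a formal minus charge, and N4 of the pyridone carries H4. Two bonds form, O5-H4 and H2-O9, and two break, N2-H2 and N4-H4. Read left to right, it is a proton relay through 2-pyridone that turns a zwitterionic tetrahedral adduct into the neutral one.

Energy is the thing to think through here. The forecaster judged the charge-separated substrate to be very high in energy. It reasoned that the oxide would stay a strong base and that the hydrogen on N2 would be quite acidic. The forecaster concluded that neutralising both charges should release far more energy than the tautomer change costs. The forecaster inferred a low barrier from this. The forecaster assumed that the heavy atoms would need only slight reorganisation. The main cost should be tightening the ring of contacts and bringing O9 close to H2 around the bicyclic amine.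

Then the shape of the transition state. The oxide was thought to be the most basic site, so the forecaster expected the transfer of H4 to be the more advanced one. It pictured N4-H4 stretched well beyond a normal bond at the transition state. That transfer should build negative charge on O9, and O9 should then pull H2. In the forecaster's view H2 would remain mainly on N2, with N2-H2 only moderately stretched.

Now the calculation, energies to begin with. Energies are given in electronic energy from OrbMol v2 in the gas phase and a barrier is counted from the minimum at the reactant end of the path, unless something else is named; at that end the molecules lie together as one complex.

The step comes with a reaction energy of -7.5 kcal/mol between the minima at the two ends of the path. Only one starting conformer was followed. The climb comes out as a 1.8 kcal/mol barrier. The blind forecast of 3.0 kcal/mol for the barrier turned out 1.2 kcal/mol too high, which counts as a hit. For this class the saddle point is lowered by three tenths of a kcal/mol to match DFT.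

On to the bonds themselves. The Wiberg bond orders come from GFN2-xTB. For the two new contacts to hydrogen the saddle point shows O5-H4 with a bond order of 0.43 at the transition state and H2-O9 with a bond order of 0.19. For the two bonds on the way out the same structure shows N2-H2 with a bond order of 0.69 and N4-H4 with a bond order of 0.45. The carbon-oxygen bond of the pyridone comes in at O9-C6 with a bond order of 1.39.

Lengths next, with the bonds that form. Around O5 the saddle point has an O5-H4 distance of 1.21 Å, and the product has an O5-H4 distance of 0.99 Å at the product end of the path. Around O9 the saddle point has an H2-O9 distance of 1.49 Å at the transition state, and the product has an H2-O9 distance of 1.00 Å at the product end of the path. H2-O9 at the transition state, 1.49 Å, is longer than O5-H4, 1.21 Å.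

Now the bond at N2. The reactant has an N2-H2 distance of 1.05 Å at the reactant end of the path, and the saddle point has an N2-H2 distance of 1.10 Å at the transition state. The forecast of 1.15 Å for N2-H2 turned out 0.05 Å too long, which counts as a hit.

The pyridone side remains. Its reactant shows an N4-H4 distance of 1.06 Å at the reactant end of the path, and the saddle point shows an N4-H4 distance of 1.27 Å at the transition state. The forecast of 1.35 Å for N4-H4 turned out 0.08 Å too long, which counts as a hit. The potential imitates ωB97M-V/def2-TZVPD.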